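Student: Where along the path do the bonds of this reaction change, and how high is the climb?

Start with what the drawings show. The first partner is `CO[CH:4](C)[N:9]=[C:1]=O`. Its carbon C4 carries four things: a methoxy group, a methyl group, the hydrogen H4 and the nitrogen N9. N9 is doubly bonded to C1, and C1 is doubly bonded to an oxygen atom. The second partner is `[CH:3]#[CH:5]`, two carbons joined by a triple bond, each with one hydrogen and nothing else. The product is `CO/[C:4](C)=[N:9]\[C:1](=O)[CH:5]=[CH2:3]`. Comparing the two sides tells you what has to happen. C1-C5 forms. C3-H4 forms. C4-H4 breaks. C4-N9 rises to a double bond, C1-N9 drops to a single bond, and the triple bond C5-C3 ends as a double bond. The atoms C4, H4, C3, C5, C1 and N9 make up a ring of six atoms at the transition state.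

A forecaster who saw only these structures made four guesses. The forecaster reasoned that the plain alkyne has no substituent to help it, so the barrier should be high. It reasoned that the methoxy and methyl groups on C4 would ease the loss of H4 and bring the barrier down somewhat. The forecaster expected the carbon-carbon bond to start forming ahead of everything else, with the hydrogen shift coming afterwards as a second stage. Within the hydrogen transfer, the forecaster thought that C4-H4 would be stretched before C3-H4 was established, because C3 should accept the hydrogen only once it had changed its shape. From all this the forecaster concluded that the transition state would be late.

Now walk the path. Two conventions are needed for that: charges are IAO charges and bond orders are Wiberg bond orders in the IAO basis, and barriers are counted from the complex of the two partners; unless something else is named they are given in electronic energy, in the gas phase, at B3LYP-D3(BJ)/def2-SVP.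

Look at the reactant end and ask where H4 stands between C4 and C3, and how distant C5 is from C1. The calculation gives this answer: at 1% of the stretch of the path in which the bonds change the electronic energy at B3LYP-D3(BJ)/def2-SVP in the gas phase is 13.5 kcal/mol above the complex of the two partners, with C3-H4 at 1.86 Å (bond order 0.05), C1-C5 at 2.54 Å (0.04), C4-H4 at 1.09 Å (0.86).

Next ask for the top of the climb. The calculation gives a barrier of 32.0 kcal/mol in electronic energy above the complex of the two partners at B3LYP-D3(BJ)/def2-SVP in the gas phase. Beside it stands a barrier of 38.3 kcal/mol in electronic energy above the complex of the two partners at ωB97M-V/def2-TZVP//B3LYP-D3(BJ)/def2-SVP in the gas phase. On the height: the blind forecast of 39.0 kcal/mol for the barrier in electronic energy above the complex of the two partners at B3LYP-D3(BJ)/def2-SVP in the gas phase came out 7.0 kcal/mol too high.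

Where on the stretch does that top lie? By the calculation, the transition state lies at 50% of the stretch of the path in which the bonds change. On its position: the blind forecast that the transition state would be late does not hold: judged by how far the bond changes have come, the transition state is early.

Now go to the product end and look at the same three contacts again. There, at 97% of the stretch of the path in which the bonds change the electronic energy at B3LYP-D3(BJ)/def2-SVP in the gas phase is -11.4 kcal/mol above the complex of the two partners, with C3-H4 at 1.08 Å (bond order 0.91), C1-C5 at 1.62 Å (0.91), C4-H4 at 1.91 Å (0.04).

What remains is the question of sequence. For the bond that breaks and the new carbon-carbon bond, the calculation says that along the path C4-H4 and C1-C5 change together. On the shape of the path: the blind forecast that the path would run in two stages does not hold: the path runs in one stage. On the two bonds to H4: the forecast that C4-H4 would change before C3-H4 along the path stays open: the calculation does not settle it.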